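How far along its path does the saddle point lie in `C[C:9](=[O:10])[CH:6]=[C:1]=[O:3].CC(C)(C)[CH:2]=[O:7]>>CC(C)(C)[C@@H:2]1[O:10][C:9](C)=[CH:6][C:1](=[O:3])[O:7]1`, and how does that compare with other steps of its kind?

Let us begin with the bonds. Two have to be made, O10-C2 and C1-O7, and in the drawing no pair of atoms is pulled fully apart: every atom of both partners ends up in the one product.

As drawn, from left to right, this step is a [4+2] cycloaddition of an alpha-oxoketene with a carbonyl compound to a 1,3-dioxin-4-one.

Now read the two molecules atom by atom. In the ketene partner, `C[C:9](=[O:10])[CH:6]=[C:1]=[O:3]`, C9 carries a methyl group and has a double bond to O10. C6 carries one hydrogen and links C9 to C1. C1 is the ketene carbon, with a double bond to C6 and a double bond to O3, and it carries no further atom. In the aldehyde, `CC(C)(C)[CH:2]=[O:7]`, C2 carries one hydrogen and a tert-butyl group and has a double bond to O7.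

The reacting atoms are therefore O10 and C1 on the ketene partner, and C2 and O7 on the aldehyde. O10 bonds to C2, and O7 bonds to C1. The product, `C[C:9]1=[CH:6][C:1](=[O:3])[O:7][C@H:2](C(C)(C)C)[O:10]1`, is a six-membered ring that runs C2, O10, C9, C6, C1, O7 and back to C2.

Around that ring the double bonds have moved. C2-O7 drops to a single bond, O10-C9 drops to a single bond and C6-C1 drops to a single bond, while C9-C6 rises to a double bond. O3 stays on C1 as a carbonyl oxygen outside the ring.

Now look at what stands on and beside the reacting atoms in the product. C2 carries its hydrogen, its tert-butyl group and the two ring oxygens O7 and O10, and it is drawn as a stereocentre with one configuration. C9, the atom next to O10, keeps its methyl group, and C6, the atom next to C1, keeps its hydrogen. Neither the methyl group nor the tert-butyl group changes its own bonds in the drawing.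

A bond's progress is the share made of its change in Wiberg bond order from end to end of the path; the energies, electronic, in the gas phase, at B3LYP-D3(BJ)/def2-SVP, count from the complex of the two partners.

This step's barrier is 7.1 kcal/mol and its reaction energy -23.0 kcal/mol.

At the saddle point O10-C2 measures 2.15 Å (bond order 0.20) and C1-O7 measures 2.00 Å (bond order 0.26).

At the saddle point the two forming bonds have come 24% of their way on the mean; its class, 179 steps computed alike, has a median of 23%, with eight of ten from 17% to 31%: this step lies inside that span.

Cut in two at their median reaction energy, -23.6 kcal/mol, these steps part so: the more downhill half has its saddle points at a median of 21%, the other half at 26%: in this class the bonds have come less far at the saddle points of the more downhill steps; this step is of the less downhill half.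

Taken class by class, 167 classes computed alike: the classes' saddle points lie at a median of 26% in the third with the most downhill median reaction energies (-107.9 kcal/mol to -35.0 kcal/mol), 39% in the middle third, 51% in the third at the uphill end (-7.8 kcal/mol to +38.4 kcal/mol); this step's class, at -23.6 kcal/mol, belongs to the middle third; for related steps textbooks know this direction, the more downhill the earlier the saddle point, as the Hammond postulate.

Within 8 points of the median of this step's class: there lie eight of ten or more of its steps, and so much a next step of the class has to allow for; less far the more downhill that next step is.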